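`C[Si](C)(C)/[CH:9]=[CH:6]/[CH2:8][B:5](Cl)Cl>>C[Si](C)(C)[C@H:9]([CH:6]=[CH2:8])[B:5](Cl)Cl`

`FC(F)(F)O/[CH:9]=[CH:6]/[CH2:8][B:5](Cl)Cl>>FC(F)(F)O[C@@H:9]([CH:6]=[CH2:8])[B:5](Cl)Cl`

The two reactions shown share their class: either one, taken from left to right as drawn, is a 1,3-borotropic shift of an allylboron compound.

One group separates the two reactions: the trimethylsilyl member has a trimethylsilyl group on C9, and the trifluoromethoxy member has a trifluoromethoxy group on that same carbon. The first is bonded to C9 through silicon, the second through oxygen. On the left-hand side of each reaction stands a chain of three carbons, C8, C6 and C9. Its methylene end, C8, carries the boron atom B5 with two chlorines, and C6 and C9 are joined by a double bond. On the right-hand side stands an isomer of that molecule, in which B5 with its chlorines is bonded to C9, and C6 and C8 make up a vinyl group with C8 as the methylene end. The bond changes are the same in both members. B5-C9 forms and B5-C8 breaks. C8-C6 rises to a double bond, and C6-C9 drops to a single bond. The changed group therefore stands directly on an atom whose bonds change, on both sides of the reaction. On the left-hand side, C9 is an alkene carbon at the far end of the chain from boron. On the right-hand side, C9 is the carbon that holds B5, the vinyl group and the changed group.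

Two reaction energies within 1.0 kcal/mol of each other are too close to call; otherwise the more negative one is named as the lower; what is compared throughout is the reaction energy at B3LYP-D3(BJ)/def2-SVP in the gas phase; the four numbers rest on the structures optimised at B3LYP-D3(BJ)/def2-SVP, on which the harmonic frequencies are computed at the same level; right-hand side less left-hand side, taken between the reactant and the product, each at its lowest located minimum: that is either member's reaction energy; each free energy is that of ideal gases at 1 atm and 298.15 K.

In electronic energy the trimethylsilyl member shows a reaction energy of -5.6 kcal/mol, the trifluoromethoxy member one of 3.8 kcal/mol; the difference comes to 9.4 kcal/mol, and the lower value belongs to the trimethylsilyl member.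

In free energy, -3.7 kcal/mol is computed as the reaction energy of the trimethylsilyl member, 4.8 kcal/mol as that of the trifluoromethoxy member: a difference of 8.5 kcal/mol, and the trimethylsilyl member lies lower.

On paper, the trifluoromethoxy member's reaction forwards and the trimethylsilyl member's backwards add up to an exchange, whose energy is the trifluoromethoxy member's reaction energy less the trimethylsilyl member's.

From electronic energy to free energy, +1.9 kcal/mol is the shift of the trimethylsilyl member's reaction energy and +1.0 kcal/mol that of the trifluoromethoxy member's; the difference was +9.4 kcal/mol and becomes +8.5 kcal/mol: a change of 0.9 kcal/mol.

For 88 pairs from 89 reactions of the class, by size, reaction energies shift by 0.7 kcal/mol in the median and differences change by 1.5 kcal/mol; eight in ten differences change by no more than 2.0 kcal/mol; a lower member is named in electronic energy in 69 pairs; in free energy that member stays lower in 63, gives way in none, and the call is too close in 6; that count includes this pair.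

Given a further pair from this class, no correction is applied: the difference in electronic energy is taken over in free energy, and eight times out of ten that misses by 2.0 kcal/mol or less; the lower member stays the lower in 63 of 69 pairs that can be ranked; here the difference is no steadier than a single reaction energy, whose median shift is 0.7 kcal/mol against 1.5 kcal/mol; the accuracy of the harmonic treatment is not what these counts test.

Held against that rule, this pair's difference changes by 0.9 kcal/mol, within the rule's 2.0 kcal/mol; the trimethylsilyl member stays the lower member, in electronic energy and in free energy.

How often such an estimate holds was counted on some computed cases of the class; for further cases it may hold less often.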